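Do the two new ring bonds of this step close in one motion, or does one of them run ahead of the other?

The step as drawn is `COC(=O)[CH:1]=[N+:9]=[N-:4].[CH2:5]=[S:8]>>COC(=O)[C@@H:1]1[N:9]=[N:4][CH2:5][S:8]1`. As drawn, from left to right, this step is a 1,3-dipolar cycloaddition of a diazo compound to a thiocarbonyl group. Partner A is `COC(=O)[CH:1]=[N+:9]=[N-:4]`, which bears C1, N4 and N9, and partner B is `[CH2:5]=[S:8]`, which bears C5 and S8.

Reading the structures, C1 carries the ester group and is joined to N9, and N9 is joined to N4. C5 and S8 are joined by a double bond. Two bonds form, C1-S8 and N4-C5, and a ring of five atoms closes. C1-N9 drops to a single bond, and S8-C5 drops to a single bond as well. How far has each of these changes gone at the saddle point?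

The bond orders are of Wiberg's kind, in the IAO basis and the charges are IAO charges, at B3LYP-D3(BJ)/def2-SVP. The optimised saddle point has lengths of 2.45 Å for C1-S8 and 2.17 Å for N4-C5 at the transition state. For comparison, the path ends with C1-S8 at 1.84 Å at the product end of the path and N4-C5 at 1.47 Å. In bond order, the saddle point shows C1-S8 with a bond order of 0.33 at the transition state and N4-C5 with a bond order of 0.36. Among the bonds of the two starting molecules it has C1-N9 with a bond order of 1.29, S8-C5 with a bond order of 1.59 and N9-N4 with a bond order of 2.30.

Which of the two new bonds has come further, then? C1-S8 has made 35% of its change in bond order, and N4-C5 has made 35% of its change in bond order. N4-C5 and C1-S8 are about equally far along at the transition state, and along the path N4-C5 and C1-S8 change together. Over its whole length, the path has a single stage. As for the position of the saddle point between the two ends, the transition state is early.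

Which partner gives up electrons on the way there? Partner A has given up 0.14 e of charge at the transition state, and partner B has taken up 0.14 e of charge at the transition state.

What does it cost to bend each partner into shape? Unless something else is named, an energy here is an electronic energy at ωB97M-V/def2-TZVP on geometries from B3LYP-D3(BJ)/def2-SVP in the gas phase, and a barrier is counted from the separated molecules. The electronic distortion energy of partner B at B3LYP-D3(BJ)/def2-SVP in the gas phase, 3.4 kcal/mol, is smaller than that of partner A, 16.2 kcal/mol. Set against that cost stands an electronic interaction energy of -18.1 kcal/mol between the two distorted partners at the transition state at B3LYP-D3(BJ)/def2-SVP in the gas phase.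

How high is the barrier, and where does the step end? The calculation gives a barrier in electronic energy above the separated molecules at ωB97M-V/def2-TZVP//B3LYP-D3(BJ)/def2-SVP in the gas phase that comes to 5.0 kcal/mol. The closed ring comes out with a reaction energy of -32.9 kcal/mol in electronic energy between the separate, relaxed molecules of the two sides at ωB97M-V/def2-TZVP//B3LYP-D3(BJ)/def2-SVP in the gas phase.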